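What can be read off the drawings before any number is asked for? In `N#CC[N:7]=[N+:3]=[N-:6]` the cyanomethyl group sits on N7, N3 is the central nitrogen and N6 is the open terminal end of the chain. In `CS[C:2]#[CH:8]` the methylthio group sits on C2, joined through its sulfur, and C8 carries a hydrogen. The azide has two ends, the alkyne has two carbons, and each end of the one can meet either carbon of the other. The drawings leave open which way round this goes, and both pairings have to be examined.

On the substituted carbon at substituted nitrogen path, N7-C2 forms, N6-C8 forms, and the product is `CS[c:2]1[cH:8][n:6][n:3][n:7]1CC#N`, with the two substituents on neighbouring ring atoms. On the substituted carbon at terminal nitrogen path the pairing is crossed: N7-C8 forms, N6-C2 forms, and the product is `CS[c:2]1[cH:8][n:7](CC#N)[n:3][n:6]1`, with C8 between the two substituted ring atoms. Each product is a ring of five atoms, three of them nitrogen.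

What would one expect from the structures alone? The forecaster reasoned that the sulfur lone pair would push electron density onto C8 and leave C2 comparatively electron-poor. It reasoned that N6 would be the end best able to accept electrons from a nucleophilic partner. It thought that N7 would prefer an electrophilic carbon. The forecaster argued that the cyano group would pull density away from N7 and strengthen the same preference. Matching the ends should then pair N6 with C8 and N7 with C2. The forecaster expected that the substituted carbon at substituted nitrogen path would have the lower barrier.

Unless something else is named, an energy here is an electronic energy at ωB97M-V/def2-TZVP on geometries from B3LYP-D3(BJ)/def2-SVP in the gas phase, and a barrier is counted from the separated molecules. The blind forecast that the substituted carbon at substituted nitrogen path would have the lower barrier does not hold: the barrier in electronic energy above the separated molecules at ωB97M-V/def2-TZVP//B3LYP-D3(BJ)/def2-SVP in the gas phase on the substituted carbon at substituted nitrogen path, 17.5 kcal/mol, and that on the substituted carbon at terminal nitrogen path, 17.8 kcal/mol, are about the same.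

What has to be known next is how each transition state is built. By bond order is meant the Wiberg bond order in the IAO basis, at B3LYP-D3(BJ)/def2-SVP. In the optimised structure of the pairing that joins N7 to C2, N7-C2 at the transition state of the substituted carbon at substituted nitrogen path, 2.24 Å, is longer than N6-C8, 2.13 Å. Does the gap between the two lengths mean that one bond has come further than the other? At the transition state of the substituted carbon at substituted nitrogen path, N6-C8 and N7-C2 are about equally far along.

The same two questions go to the crossed pairing. N7-C8 at the transition state of the substituted carbon at terminal nitrogen path, 2.15 Å, is shorter than N6-C2, 2.28 Å. Does the shorter distance here mark the bond that has come further? N7-C8 and N6-C2 are about equally far along at the transition state of the substituted carbon at terminal nitrogen path.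

How far along the way from reactants to product do the two saddle points stand? The transition state is early in both paths. And the overall progress of the new bonds, path against path? The two paths are about the same in the mean share of their change in bond order that the two forming bonds have made and the synchronicity, all at the transition state.

With the geometries set out, the question returns to the energies: can the calculation separate the two paths? The barrier in electronic energy above the separated molecules at ωB97M-V/def2-TZVP//B3LYP-D3(BJ)/def2-SVP in the gas phase of the substituted carbon at terminal nitrogen path and that of the substituted carbon at substituted nitrogen path lie 0.3 kcal/mol apart, which counts as about the same. The substituted carbon at substituted nitrogen path and the substituted carbon at terminal nitrogen path lie too close to name a winner.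

A sceptic also asks about the far side of each barrier: how do the two rings compare once they are formed? The reaction energy in electronic energy between the separate, relaxed molecules of the two sides at ωB97M-V/def2-TZVP//B3LYP-D3(BJ)/def2-SVP in the gas phase on the substituted carbon at substituted nitrogen path, -72.8 kcal/mol, and that on the substituted carbon at terminal nitrogen path, -72.8 kcal/mol, are about the same.

One check is left, and it concerns the method: how do the two barriers compare when the energies come from the level used for the geometries? The barrier in electronic energy above the separated molecules at B3LYP-D3(BJ)/def2-SVP in the gas phase on the substituted carbon at substituted nitrogen path, 11.5 kcal/mol, and that on the substituted carbon at terminal nitrogen path, 12.4 kcal/mol, are about the same.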